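`C1C[C@@H]2C[C@H]3CC[C@@H]2[C@@H](C1)[C:1]3=[O:6].[RuH:5]<-1<-2<-3<-4<-56(<-[NH2:4]CC[N]6S(C)(=O)=O)<-[cH]6[c]1(C(C)C)[cH]2[cH]5[c]4(C)[cH]36`

Ruthenium Ru5 and the groups bonded to it open this case, in the step shown here: `C1C[C@@H]2C[C@H]3CC[C@@H]2[C@@H](C1)[C:1]3=[O:6].[RuH:5]<-1<-2<-3<-4<-56(<-[NH2:4]CC[N]6S(C)(=O)=O)<-[cH]6[c]1(C(C)C)[cH]2[cH]5[c]4(C)[cH]36>>C1C[C@@H]2C[C@H]3CC[C@@H]2[C@@H](C1)[C@H:1]3[OH:6].[Ru:5]<-1<-2<-3<-4<-56([N](CC[NH:4]6)S(=O)(=O)C)<-[cH]6[c]1(C)[cH]5[cH]4[c]3([cH]62)C(C)C`. The ligands of Ru5 at the start include cymene and a mesylated ethylenediamine. All the ring carbons of the arene hold Ru5 side-on, and an ethane bridge joins N4 to the nitrogen bearing the sulfonyl group, giving a chelate ring with the metal. Ru5 also carries the hydride H5, while N4 carries H4. The partner is a bridged polycyclic ketone, with its carbonyl carbon C1 bonded to oxygen O6 and set between two ring carbons. In kind, the step is a transfer of two hydrogens, one from ruthenium and one from nitrogen, to a carbonyl group. In the drawing C1-H5 and O6-H4 form, and Ru5-H5 and N4-H4 break. The geometries and energies were computed with OrbMol v2, a neural network potential. At the start and at the end the two molecules lie together as one complex. This is a single step of the cycle, from a complex taken as formed.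

The drawing leaves two matters open. Do H5 and H4 cross in one passage, or does a separate stop divide their journey? The path runs through to the alcohol, and it is less sure that no ion pair, with the hydride alone moved, lies on the way behind a saddle point of its own. How far has each hydrogen travelled at the transition state? No bond lengths are given for the start and the end, as too few were checked. At the transition state the hydride lies nearer to carbon than to the metal but still bridges both, and the proton is on the move. C1-H5 is 1.26 Å at the top of the barrier, while Ru5-H5 is 1.91 Å at the top of the barrier. N4-H4 is 1.15 Å at the top of the barrier, and O6-H4 reads 1.35 Å at the top of the barrier. At the top of the barrier O6-C1 measures 1.32 Å, and Ru5-N4 is 2.09 Å at the top of the barrier. The angle Ru5-H5-C1 is 150° at the top of the barrier, and at the top of the barrier the angle N4-H4-O6 comes to 166°.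

What does the passage cost in energy? OrbMol v2 was fitted to ωB97M-V/def2-TZVPD, and a small network taught at that level on similar steps corrected its electronic energies. Electronic energies contain no zero-point energy, and a hydrogen moves in this step. Barriers count from the starting form, in gas-phase electronic energy. The step demands a climb of 23.2 kcal/mol to the saddle point. The barrier is counted from a single arrangement and conformer of the partners, and a lower one is not ruled out. From the alcohol complex, the path back carries a return barrier of 13.9 kcal/mol. The second minimum sits 9.3 kcal/mol above the first.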